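How high is the barrier for this step? We turn to the board and read the drawing.

`Brc1ccc([C@H]2O[C@H]2[C:1](c2ccc3c(c2)CCCC3)=[O:6])cc1.[RuH2:5]<-1<-2(<-[P](C(C)C)(CC[NH:3]2CC[P]1(C(C)C)C(C)C)C(C)C)<-[C-]#[O+]>>Brc1ccc([C@H]2O[C@H]2[C@@H:1](c2ccc3c(c2)CCCC3)[O-:6])cc1.[RuH+:5]<-1<-2(<-[P](C(C)C)(CC[NH:3]1CC[P]2(C(C)C)C(C)C)C(C)C)<-[C-]#[O+]`

The origin of both geometries and energies is OrbMol v2, a neural network potential. The two molecules lie together as one complex at the start. At the start Ru5 bears carbon monoxide and an amine pincer with two diisopropylphosphino arms. Ru5 also holds H5 and a second hydride, and H3 sits on N3. As drawn, C1-H5 forms while Ru5-H5 breaks. As drawn, the step is a hydride transfer from ruthenium to a carbonyl carbon, which gives an ion pair. On the other partner, C1 is a ketone carbon bonded to O6, to an epoxide with a bromophenyl group on it, and to a benzene ring fused to a six-membered carbon ring.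

The forecaster saw the drawing, the kind of step, the method and a note on the starting form, and no number. It reasoned that H5, set opposite the second hydride, a strong donor, was strongly activated, and that the electron-rich phosphine arms and the neutral amine added to this while the single carbon monoxide withdrew only modestly. The forecaster judged that the epoxide made C1 more electrophilic by induction, with the electron-donating fused aryl ring offsetting this slightly. It expected H3 to keep a hydrogen bond to O6 throughout, polarising the carbonyl and stabilising the developing alkoxide, and it took this outer-sphere arrangement to promise a low barrier. It reasoned that separating charge was costly, but that the ions stayed in contact, and that the strong bond between H3 and O6 and the electrostatic attraction recovered much of that cost. It also judged the cationic metal fragment stabilised by its remaining hydride and, mistakenly, by its vacant site, which in itself only leaves the metal unsaturated, and it weighed the lost carbonyl pi bond and the gained carbon-hydrogen bond against the loss of a very weak metal-hydride bond. It expected a mildly uphill step with a fairly late saddle point, where the bond from Ru5 to H5 had stretched and the bond from C1 to H5 was still long.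

Now we put the calculation on the board, geometry first. C1-H5 is 1.61 Å in the transition structure, and for C1-H5 at the saddle the forecast was 1.58 Å, 0.03 Å too short. Ru5-H5 measures 1.79 Å at the transition state, and for Ru5-H5 at the transition state the guess, 1.79 Å, equals what was computed. O6···H3 stands at 1.78 Å at the transition state, and at the saddle point N3-H3 measures 1.03 Å. O6-C1 stands at 1.25 Å at the saddle point, and at the transition state Ru5-N3 reads 2.18 Å. The angle Ru5-H5-C1 measures 144° in the transition structure, and the angle N3-H3-O6 is 155° at the saddle. Bond lengths at the start and the end are left out, as too few were checked. At the end H3 is still on N3 and holds O6, and the two ions lie together as a pair. It is not drawn, but at the end H5 is still held by Ru5 as well.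

Then we come to the energies. OrbMol v2 was fitted to ωB97M-V/def2-TZVPD, and a small network trained at that level on similar steps corrected its electronic energies. The electronic energies include no zero-point energy, and a hydrogen moves in this step. Counting starts at the starting form, in gas-phase electronic energy. We arrive at an 8.3 kcal/mol barrier. The start is one located arrangement of the partners, in one conformer, which need not be the lowest. The guess for the barrier, 9.0 kcal/mol, came out 0.7 kcal/mol too high. The end lies 1.3 kcal/mol above the start, which leaves a barrier that comes to 7.0 kcal/mol for the way back. The forecast of 4.0 kcal/mol for the end minus the start ended up 2.7 kcal/mol too high.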